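Groups on and next to the reacting atoms, read off this drawing: `N/[C:3](O)=[C:8](\N)C[C:1](O)=[O:4]>>N[C@:3]1(O)[O:4][C@@:1]2(O)C[C@:8]21N`. A carbon-carbon bond forms, a carbon-oxygen bond forms, a carbon-carbon double bond becomes a single bond and a carbon-oxygen double bond becomes a single bond: this pattern the step shares with the other members of its class, steps that start from one molecule, all from a public data set, all recomputed alike. The class takes in which changing bonds share an atom and leaves out all else in a structure; in size the members go up to 9 non-hydrogen atoms.

The reactant is one open chain, uncharged as drawn. C3 and C8 are joined by the carbon-carbon double bond. C3 carries an amino group and a hydroxyl group. C8 carries an amino group and a methylene group, and that methylene is the one atom between C8 and C1. C1 is the carbon of a carboxylic acid group: it holds a hydroxyl group and is double-bonded to O4. Two bonds form in the step. C1-C8 closes between the two carbons flanking the methylene, and C3-O4 closes between the hydroxyl-bearing alkene carbon and the acid's doubly bonded oxygen. C3-C8 drops to a single bond, and C1-O4 drops to a single bond. At the saddle point the reacting atoms form a ring of four atoms. The product is bicyclic, with two new rings sharing C1-C8: a three-membered carbon ring through the methylene, and a four-membered ring of C1, C8, C3 and O4. C3 now bears its amino and hydroxyl groups plus O4, C1 its hydroxyl group plus O4 and two ring carbons, and C8 its amino group plus three ring carbons.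

Electronic energies in the gas phase, barriers from the minimum at the reactant end of the path; both levels on geometries from B3LYP-D3(BJ)/def2-SVP. 57.6 kcal/mol at M06-2X/def2-TZVP, 56.7 kcal/mol at ωB97M-V/def2-TZVP: this step's barrier moves by -0.9 kcal/mol between the two. That move has a median of -1.8 kcal/mol in its class (118 steps computed alike) and runs from -2.7 kcal/mol to -0.7 kcal/mol in eight of ten: this step lies inside that span. The barrier at ωB97M-V/def2-TZVP of a next step computed alike is estimated by its barrier at M06-2X/def2-TZVP with the class's median added, give or take 1.1 kcal/mol: of the steps counted, eight of ten or more bear that out. If nothing is added, this step's barrier at M06-2X/def2-TZVP is 0.9 kcal/mol off the one at ωB97M-V/def2-TZVP; once the median is added the distance is 0.9 kcal/mol (the sum: 55.8 kcal/mol): within the allowance. This step is itself among the 118 steps counted.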